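In `c1cc[c:4]([CH-:3][O:6][CH2:7][C:2](C2CC2)=[CH2:5])cc1` the formal negative charge stands on C3, a carbon that carries a phenyl ring through C4 and is bonded to O6. O6 leads on to the methylene carbon C7, and C7 is joined to C2. C2 bears a cyclopropyl group and has a double bond to the methylene carbon C5. In `c1cc[c:4]([C@@H:3]([CH2:5][C:2](C2CC2)=[CH2:7])[O-:6])cc1` the negative charge stands on O6, and C3 still carries the phenyl ring. As drawn, from left to right, this step is a [2,3]-Wittig rearrangement. Reading across the two drawings, C5-C3 forms and C7-O6 breaks. C2-C7 rises to a double bond, and C5-C2 drops to a single bond. The cyclopropyl group stays on C2 on both sides.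

The saddle point linking the two structures and the minima on both sides were optimised at B3LYP-D3(BJ)/def2-SVP, and every other level discussed below is a single point on those geometries. Two matters are open. How high is the barrier to this reorganisation, and what reaction energy separates the two sides? How far do these numbers differ from one level to the next?

Energies are given in electronic energy at B3LYP-D3(BJ)/def2-SVP in the gas phase, unless something else is named, and a barrier is counted from the reactant at its lowest located minimum. Passing from `C=C(CO[CH-]c1ccccc1)C1CC1` to `C=C(C[C@@H]([O-])c1ccccc1)C1CC1` costs a 4.0 kcal/mol barrier in electronic energy above the reactant at its lowest located minimum at B3LYP-D3(BJ)/def2-SVP in the gas phase. The step as a whole carries a -25.6 kcal/mol reaction energy in electronic energy between the separate, relaxed molecules of the two sides at B3LYP-D3(BJ)/def2-SVP in the gas phase.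

The single points come next, taken one functional after another. For the same saddle point, where C5-C3 is forming and C7-O6 is breaking, this calculation arrives at an 8.5 kcal/mol barrier in electronic energy above the reactant at its lowest located minimum at M06-2X/6-311+G(d,p)//B3LYP-D3(BJ)/def2-SVP in the gas phase. In electronic energy in the gas phase, the change from B3LYP-D3(BJ)/def2-SVP to M06-2X/6-311+G(d,p)//B3LYP-D3(BJ)/def2-SVP raises the barrier, counted from the reactant at its lowest located minimum, by 4.4 kcal/mol. The two sides of the step are then separated by a -26.6 kcal/mol reaction energy in electronic energy between the separate, relaxed molecules of the two sides at M06-2X/6-311+G(d,p)//B3LYP-D3(BJ)/def2-SVP in the gas phase.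

The next single point brings in a different basis set. The saddle point now stands at a 9.1 kcal/mol barrier in electronic energy above the reactant at its lowest located minimum at M06-2X/def2-TZVP//B3LYP-D3(BJ)/def2-SVP in the gas phase. In electronic energy in the gas phase, the change from B3LYP-D3(BJ)/def2-SVP to M06-2X/def2-TZVP//B3LYP-D3(BJ)/def2-SVP raises the barrier, counted from the reactant at its lowest located minimum, by 5.0 kcal/mol. For the overall step, the computed value is a -25.7 kcal/mol reaction energy in electronic energy between the separate, relaxed molecules of the two sides at M06-2X/def2-TZVP//B3LYP-D3(BJ)/def2-SVP in the gas phase.

The same two basis sets remain to be taken with a second functional. Here the passage over the saddle point costs an 8.0 kcal/mol barrier in electronic energy above the reactant at its lowest located minimum at ωB97X-D/6-311+G(d,p)//B3LYP-D3(BJ)/def2-SVP in the gas phase. In electronic energy in the gas phase, the change from B3LYP-D3(BJ)/def2-SVP to ωB97X-D/6-311+G(d,p)//B3LYP-D3(BJ)/def2-SVP raises the barrier, counted from the reactant at its lowest located minimum, by 4.0 kcal/mol. The step from the negative charge on C3 to the negative charge on O6 carries a -30.4 kcal/mol reaction energy in electronic energy between the separate, relaxed molecules of the two sides at ωB97X-D/6-311+G(d,p)//B3LYP-D3(BJ)/def2-SVP in the gas phase.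

One single point is left. On these geometries the calculation yields an 8.5 kcal/mol barrier in electronic energy above the reactant at its lowest located minimum at ωB97X-D/def2-TZVP//B3LYP-D3(BJ)/def2-SVP in the gas phase. In electronic energy in the gas phase, the change from B3LYP-D3(BJ)/def2-SVP to ωB97X-D/def2-TZVP//B3LYP-D3(BJ)/def2-SVP raises the barrier, counted from the reactant at its lowest located minimum, by 4.5 kcal/mol. For the two sides of the step, the final entry is a -29.0 kcal/mol reaction energy in electronic energy between the separate, relaxed molecules of the two sides at ωB97X-D/def2-TZVP//B3LYP-D3(BJ)/def2-SVP in the gas phase.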